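`C/[C:3](O)=[N:9]\[CH:7]=[CH:2]\C`

I begin with the ring of four atoms in which the bonds change: C3, N9, C7 and C2. In the reactant `C/[C:3](O)=[N:9]\[CH:7]=[CH:2]\C` they stand in an open chain. C3 is double-bonded to N9, N9 is single-bonded to C7, and C7 is double-bonded to C2. In the product `C[C:3]1(O)[N:9]=[CH:7][CH:2]1C` the chain is closed. The new bond is C3-C2. C7-C2 drops to a single bond. C7-N9 rises to a double bond. C3-N9 drops to a single bond. That is the hydrogen member.

Now the one change. In the amino member, `C/[C:3](O)=[N:9]\[C:7](N)=[CH:2]\C`, C7 bears an amino group where the other has hydrogen. I place C7. It takes no part in the new bond, but it is bonded to C2, which does, and both of its ring bonds change order. I write down what is open. What does the group do to the barrier? How long is the new bond at each saddle point, and how far has it come? Where does each step come out in energy?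

I need a convention for the energies: barriers are counted from the reactant as the data set optimised it on its own; unless something else is named they are given in electronic energy, in the gas phase, at B3LYP-D3/TZVP. The energies are the RGD1 data set's own, at B3LYP-D3/TZVP; the set assigned each saddle point to its reaction with a trained classifier and reports no path followed from any of them at a DFT level; bond orders and charges are ours, at B3LYP-D3(BJ)/def2-SVP on the data set's geometries. On the barrier, the calculation finds that going from the hydrogen member to the amino member lowers the barrier in electronic energy at B3LYP-D3/TZVP in the gas phase (above the reactant as the data set optimised it on its own) by 11.0 kcal/mol, from 36.4 kcal/mol to 25.4 kcal/mol.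

Next I look at each transition state. The group sits beside C2. The bond to ask about is C3-C2. On its length, C3-C2 at the transition state of the hydrogen member, 2.08 Å, is shorter than that bond at the transition state of the amino member, 2.14 Å. For its progress I need a measure: the bond orders are of Wiberg's kind, in the IAO basis, at B3LYP-D3(BJ)/def2-SVP on the data set's geometries. By that measure, the share of its change in bond order that C3-C2 has made at the transition state of the amino member, 45%, is smaller than that at the transition state of the hydrogen member, 51%. On the position of the saddle point, the transition state is central in both members.

I turn to the product side. In the computed energies, the reaction energy in electronic energy at B3LYP-D3/TZVP in the gas phase (between the molecules of the two sides, each as the data set optimised it on its own) for the amino member, 3.3 kcal/mol, is lower than that for the hydrogen member, 15.1 kcal/mol.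

One question is left. Does the C3-C2 distance at the transition state go along with the barrier in this pair? In this pair the lower barrier in electronic energy at B3LYP-D3/TZVP in the gas phase goes with the longer C3-C2 distance at the transition state.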